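`[CH2:1]=[N+:7]=[N-:6].N#Cc1cccc([C:3]#[CH:4])c1>>N#Cc1cccc([C:3]2=[CH:4][N:6]=[N:7][CH2:1]2)c1`

`[CH2:1]=[N+:7]=[N-:6].c1coc([C:3]#[CH:4])n1>>c1coc([C:3]2=[CH:4][N:6]=[N:7][CH2:1]2)n1`

The two reactions shown share their class: either one, taken from left to right as drawn, is a 1,3-dipolar cycloaddition of a diazo compound to an alkyne.

One group differs between the two reactions: the 3-cyanophenyl member carries a benzene ring with a cyano group on C3, and the oxazol-2-yl member carries an oxazole ring there. On the left-hand side of each reaction stand two molecules: diazomethane, with C1 doubly bonded to N7, N7 doubly bonded to N6, a positive charge on N7 and a negative charge on N6; and a terminal alkyne with the triple bond C3-C4. On the right-hand side stands one molecule with a five-membered ring of C1, C3, C4, N6 and N7, and neither nitrogen bears a charge. The new bonds are the same in both members: C1-C3 forms and N6-C4 forms. No bond is gone outright. C1-N7 drops to a single bond. C3-C4, triple on the left-hand side, is drawn double on the right-hand side. The changed group sits directly on C3, an atom whose bonds change, on both sides. In the 3-cyanophenyl member a benzene ring carbon is bonded to C3, and the cyano group sits further off, meta to that carbon. In the oxazol-2-yl member the oxazole carbon between the ring oxygen and the ring nitrogen is bonded to C3.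

What is compared throughout is the electronic reaction energy at B3LYP-D3(BJ)/def2-SVP; the same structures, those optimised in the gas phase, are used in both media; reaction energies are ranked with their signs, the more negative being the lower, and not ranked at 1.0 kcal/mol or less apart; right-hand side less left-hand side, taken between the separate, relaxed molecules of the two sides: that is either member's reaction energy.

For the reaction energy in the gas phase the calculation returns -54.7 kcal/mol for the 3-cyanophenyl member and -60.2 kcal/mol for the oxazol-2-yl member: a difference of 5.5 kcal/mol, and the oxazol-2-yl member lies lower.

The 3-cyanophenyl member's reaction energy in a conductor-like polarizable continuum model of toluene amounts to -56.2 kcal/mol, the oxazol-2-yl member's to -60.6 kcal/mol: a difference of 4.4 kcal/mol, and the oxazol-2-yl member lies lower.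

On paper, the oxazol-2-yl member's reaction forwards and the 3-cyanophenyl member's backwards add up to an exchange, whose energy is the oxazol-2-yl member's reaction energy less the 3-cyanophenyl member's.

The step from the gas phase to the conductor-like model of toluene changes the reaction energy of the 3-cyanophenyl member by -1.5 kcal/mol and that of the oxazol-2-yl member by -0.4 kcal/mol; the difference between the two changes by 1.1 kcal/mol, from -5.5 kcal/mol to -4.4 kcal/mol.

In this class, where 566 pairs of 491 reactions are counted, a pair's difference changes by a median of 0.3 kcal/mol, against 0.5 kcal/mol for a reaction energy alone, both as sizes; in eight pairs out of ten the change is 0.8 kcal/mol or less; a lower member can be named in the gas phase in 448 pairs: in the conductor-like model of toluene the same member is lower in 416, the other in none, and the call is too close in 32; the pairs counted for the class include this pair.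

On a further pair from this class, take the difference in the conductor-like model of toluene to be its value in the gas phase: within 0.8 kcal/mol of that value eight times out of ten; of the 448 ranked pairs the ranking survives in 416; one reaction energy alone shifts by 0.5 kcal/mol in the median, more than the 0.3 kcal/mol of a difference but short of double; what is measured is the change of medium, not the error of the continuum model.

The rule, applied to this pair, misses by 1.1 kcal/mol, outside the 0.8 kcal/mol allowed; the oxazol-2-yl member stays the lower member, in the gas phase and in the conductor-like model of toluene.

How often such an estimate holds was counted on some computed cases of the class; for further cases it may hold less often.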